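`C[N+:1]([C-:5](c1ccc(C(F)(F)F)cc1)[CH:2]=[CH2:3])=[CH2:6]>>C[N:1]1[C:5](c2ccc(C(F)(F)F)cc2)=[CH:2][CH2:3][CH2:6]1`

`C[Si](C)(C)[C-:5]([CH:2]=[CH2:3])[N+:1](C)=[CH2:6]>>C[Si](C)(C)[C:5]1=[CH:2][CH2:3][CH2:6][N:1]1C`

The two reactions drawn here belong to one class: read from left to right, each is a 1,5-electrocyclisation of a C-vinyl azomethine ylide.

The 4-(trifluoromethyl)phenyl member and the trimethylsilyl member share one reacting skeleton, a chain of five atoms running C6, N1, C5, C2, C3. Each starting molecule is an open-chain ylide. N1 carries a methyl group and the formal positive charge, and it is double-bonded to C6, a methylene end. C5 carries the formal negative charge and is singly bonded to N1. C5 also holds a vinyl group, in which C2 is double-bonded to C3, the other methylene end.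

The two ends of the chain are the atoms that meet: C6-C3 forms, and no bond breaks. N1-C6 drops to a single bond, C2-C3 drops to a single bond, and C5-C2 rises to a double bond.

The one group that is changed stands on C5. In the 4-(trifluoromethyl)phenyl member, C5 is bonded to a ring carbon of that aryl group; in the trimethylsilyl member, it is bonded to silicon. C5 is not an end of the new bond: it is next to C2, which is bonded to C3, and it is an end of C5-C2.

Each product is a neutral five-membered ring made of N1, C5, C2, C3 and C6. The methyl group stays on N1, the ring double bond is C5-C2, and the changed group stays on C5.

Which barrier is the lower is said only for gaps over 1.0 kcal/mol; the zero of both barriers is the reactant at its lowest located minimum; electronic energy and the level B3LYP-D3(BJ)/def2-SVP apply to every barrier here; one set of geometries, from the gas phase, serves both media.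

The 4-(trifluoromethyl)phenyl member comes to a barrier of 10.8 kcal/mol in the gas phase, the trimethylsilyl member to one of 9.2 kcal/mol; the gap is 1.6 kcal/mol, and the lower barrier is the trimethylsilyl member's.

In a conductor-like polarizable continuum model of acetonitrile the barrier is 11.1 kcal/mol for the 4-(trifluoromethyl)phenyl member and 9.9 kcal/mol for the trimethylsilyl member; the gap is 1.2 kcal/mol, and the lower barrier is the trimethylsilyl member's.

Going from the gas phase to the conductor-like model of acetonitrile, the barrier of the 4-(trifluoromethyl)phenyl member moves by +0.3 kcal/mol, that of the trimethylsilyl member by +0.7 kcal/mol: the gap (the trimethylsilyl member's barrier less the 4-(trifluoromethyl)phenyl member's) goes from -1.6 kcal/mol to -1.2 kcal/mol and so moves by 0.4 kcal/mol.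

Over 123 counted pairs, made of 79 reactions of this class, the sizes of the moves have these medians: 0.3 kcal/mol for a barrier, 0.2 kcal/mol for a gap; for eight of ten gaps the move is 1.0 kcal/mol or less; where the gap is called in the gas phase, in 61 pairs, the order holds in the conductor-like model of acetonitrile in 44, turns in none and is too close to call in 17; this pair is one of those counted.

When a further pair of the class is taken up, the gap in the gas phase stands for the gap in the conductor-like model of acetonitrile, give or take 1.0 kcal/mol in eight cases of ten; against a gap's 0.2 kcal/mol, a barrier's own median move is 0.3 kcal/mol: more, but not twice as much; these numbers leave aside how near the continuum model comes to the truth.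

This pair's own move of the gap, 0.4 kcal/mol, lies within the 1.0 kcal/mol that covers eight cases of ten; the order of the two holds, with the trimethylsilyl member the lower in the gas phase as in the conductor-like model of acetonitrile.

How often such an estimate holds was counted on some computed cases of the class; for further cases it may hold less often.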